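Which bonds have to be made and broken in `CC[SiH2:7][CH2:3]/[CH:2]=[CH:1]/C>>CC[SiH2:7][C@H:1](C)[CH:2]=[CH2:3]`, and what stands on each side of the arrow?

Si7-C1 has to be made and Si7-C3 has to be broken. As drawn, from left to right, this step is a 1,3-silyl shift of an allylsilane. Start with the reactant. Its silicon atom, Si7, carries an ethyl group and two hydrogens, and its fourth bond runs to the methylene carbon C3. C3 is joined to C2, and C2 is double-bonded to C1. That double bond is drawn trans, with C3 at one end and a methyl group at the other. C1 bears the methyl group and one hydrogen. Now the product. Here Si7, with its ethyl group and two hydrogens, is bonded to C1, and C1 bears the methyl group, one hydrogen and C2, which makes it a stereocentre as drawn. C3-C2 rises to a double bond and C2-C1 drops to a single bond, and C3 is now a methylene end.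

The two levels differ in how the energy is computed, not in the structures: the geometries are those of B3LYP-D3(BJ)/def2-SVP; each reaction energy is taken between the reactant and the product, each at its lowest located minimum; the energies are electronic, in the gas phase. This step's reaction energy is 4.9 kcal/mol at B3LYP/def2-SVP and 3.8 kcal/mol at B3LYP-D3(BJ)/def2-SVP; that is a shift of -1.1 kcal/mol. Within the class, over 227 counted steps, the median shift is -2.0 kcal/mol, with eight of ten between -2.8 kcal/mol and -0.7 kcal/mol; this step, one of those counted, lies inside that span. For a further step of this class, its reaction energy at B3LYP/def2-SVP less 2.0 kcal/mol stands for the one at B3LYP-D3(BJ)/def2-SVP, usually to within 1.3 kcal/mol, as far as that span reaches from the median; the margin is on the shift between the two levels alone, not on how accurate either level is. On this step: 4.9 kcal/mol less 2.0 kcal/mol gives 2.9 kcal/mol; the calculation at B3LYP-D3(BJ)/def2-SVP has 3.8 kcal/mol; the two values lie 0.9 kcal/mol apart, inside the margin.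

How often such an estimate holds was counted on some computed cases of the class; for further cases it may hold less often.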